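In the reactant `n1ccccc1C[N:3](CCC[CH2:7][Br:2])[C@@H](C(C)(C)C)C(N1CCc2c(cc(c(c2)OC)OC)C1)=O`, N3 carries three carbon groups: a methylene linked to a pyridine ring, a carbon bearing a tert-butyl group and an amide carbonyl, and a four-carbon chain. That chain terminates in C7, a methylene carbon that bears Br2. The carbonyl belongs to an amide whose nitrogen lies in a fused ring system with two methoxy groups on its benzene ring. The step as drawn is `C1N(C(=O)[C@H](C(C)(C)C)[N:3](CCC[CH2:7][Br:2])Cc2ccccn2)Cc2c(cc(OC)c(c2)OC)C1>>c1c(C[N+:3]2([C@@H](C(C)(C)C)C(=O)N3CCc4c(C3)cc(OC)c(c4)OC)[CH2:7]CCC2)nccc1.[Br-:2]`. As drawn, the step is a ring closure in which an amine expels bromide from its own chain. Two bonds change: N3-C7 forms and C7-Br2 breaks. Both changes meet at C7, which carries two hydrogens and one chain carbon besides. N3 is neutral in the reactant and carries a formal positive charge in the product. The new ring is five-membered, and the product side also holds a bromide ion.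

How long are N3-C7 and C7-Br2 in the transition structure? Two computed lengths frame the question: C7-Br2 measuring 1.96 Å at the reactant end of the path, and N3-C7 measuring 1.53 Å at the path's product end. The decisive geometry has N3-C7 at 2.04 Å and C7-Br2 at 2.57 Å in the transition structure. For what comes next, the Wiberg bond orders were taken from GFN2-xTB. What do the bond orders say of the two reacting bonds? The same structure carries an N3-C7 bond order of 0.35 at the saddle and a C7-Br2 bond order of 0.50.

How large is the barrier, and what energy separates reactant and product? For these energies, the scale is gas-phase free energy (298 K, 1 atm, low modes treated after Grimme), from the minimum at the start of the path, if nothing else is said. OrbMol v2 (a neural network potential) gave both geometries and energies. The calculation returns a 28.7 kcal/mol barrier. The balance of the step is a -0.8 kcal/mol reaction energy from start to end of the path, the products staying together as an ion pair. The barrier is that of a single starting conformer. The potential stands in for ωB97M-V with def2-TZVPD.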